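The forecaster thought at once of a hydrogen molecule leaving across a ring of six reacting atoms. The starting compound is `[OH:8][N:2]=[C:4]1CN[CH2:7]1`, a four-membered ring holding one nitrogen, with an oxime group standing on the ring carbon C4. The products are `[H][H]` and `O=NC1=CNC1`.

What has to change can be read from the drawn structures. C7-H7 breaks and O8-H8 breaks, while H8-H7 forms. C4-C7 rises to a double bond, N2-C4 drops to a single bond, and O8-N2 rises to a double bond. The six atoms H7, C7, C4, N2, O8 and H8 make up the ring of the transition state.

How costly would such a step be? The forecaster reasoned that a hydrogen molecule should be a poor partner in a cyclic array of this kind. It reasoned that two strong bonds to heavy atoms would have to be given up largely before the new bond between the hydrogens could pay anything back. The forecaster judged that the substrate would offer only scant help. The ring nitrogen next to C7 was thought to be the only group that could weaken the bond from C7 to its hydrogen. On this reasoning the forecaster expected a high barrier.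

Where on the path would the saddle point lie? The forecaster expected the reaction as a whole to cost energy, and it reasoned that the transition state should therefore look like the products. The new bond between the two hydrogens was expected to be close to its final length, while the bond from C7 to H7 should already be clearly stretched.

Now the geometry from the calculation. The path has a single stage. At the start the calculation gives C7-H7 at 1.11 Å at the reactant end of the path and O8-H8 at 0.98 Å. The saddle point shows H8-H7 at 0.93 Å and C7-H7 at 1.79 Å and O8-H8 at 1.36 Å at the transition state. In the free hydrogen molecule the calculation gives H8-H7 at 0.76 Å at the product end of the path.

How far have the bonds changed at that point? A word on the scheme is needed here: the charges are IAO charges and the bond orders are of Wiberg's kind, in the IAO basis, at B3LYP-D3(BJ)/def2-SVP. By this count, H8-H7 has made 56% of its change in bond order at the transition state. For the bond from carbon, C7-H7 has made 72% of its change in bond order, and for the bond from oxygen, O8-H8 has made 60% of its change in bond order. As for the three as a group, the three forming and breaking bonds have made 63% of their change in bond order on average. The two bonds being given up can be set side by side: the bond order of C7-H7 at the transition state, 0.26, is smaller than that of O8-H8, 0.35. In the chain of heavy atoms the calculation gives a C4-C7 bond order of 1.20 at the transition state, an N2-C4 bond order of 1.57 and an O8-N2 bond order of 1.34.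

What do the two hydrogens carry? The calculation starts with H7 with a charge of 0.13 e at the reactant end of the path and H8 with a charge of 0.32 e. The saddle point has H7 with a charge of -0.10 e at the transition state and H8 with a charge of 0.14 e.

How high is the climb? For the energies, what follows is electronic energy at ωB97M-V/def2-TZVP on geometries from B3LYP-D3(BJ)/def2-SVP in the gas phase wherever nothing else is named, with each barrier counted from the minimum at the reactant end of the path. The calculation gives a 66.4 kcal/mol barrier in electronic energy above the minimum at the reactant end of the path at ωB97M-V/def2-TZVP//B3LYP-D3(BJ)/def2-SVP in the gas phase. For the whole step it gives a reaction energy of 46.0 kcal/mol in electronic energy between the minima at the two ends of the path at ωB97M-V/def2-TZVP//B3LYP-D3(BJ)/def2-SVP in the gas phase.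

The guesses can now be taken one at a time. On the height: the blind forecast of 62.0 kcal/mol for the barrier in electronic energy above the minimum at the reactant end of the path at ωB97M-V/def2-TZVP//B3LYP-D3(BJ)/def2-SVP in the gas phase came out 4.4 kcal/mol too low. On the place of the saddle point: the blind forecast that the transition state would be late holds: the saddle point is late. On the new bond: the blind forecast of 0.92 Å for H8-H7 at the transition state came out 0.01 Å too short, which counts as a hit. On the bond from carbon: the forecast of 1.55 Å for C7-H7 came out 0.24 Å too short.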